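Look at the left side of this reaction and read off the groups: `C/[C:9](=[CH:4]/[C:7](CC#N)=[O:1])[O:3][Si:5](C)(C)C>>C[C:9](/[CH:4]=[C:7](/CC#N)[O:1][Si:5](C)(C)C)=[O:3]`. A trimethylsilyl group sits on O3, a methyl group on C9, a single hydrogen on C4, and a cyanomethyl group on C7. The step drawn here, read from left to right, is a 1,5-shift of a silyl group between the two oxygens of a silyl enol ether of a 1,3-dicarbonyl compound.

What is the reactant, then? Follow the chain of five atoms from one end to the other: O3 is bonded to C9, C9 to C4, C4 to C7, and C7 to O1. Two of those links are drawn double, C4-C9 and O1-C7. You therefore have a silyl enol ether at one end of the chain, made up of O3, C9 and C4, and a ketone at the other end, with C7 and O1. Si5 has three methyl groups and O3 as its neighbours, and O1 is bonded to C7 alone.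

Which bonds change? O3-Si5 breaks and O1-Si5 forms, so one bond to silicon is lost and one is new. The four links of the chain change as well: C7-C4 rises to a double bond, C9-O3 rises to a double bond, O1-C7 drops to a single bond, and C4-C9 drops to a single bond. And the substituents? The methylene carbon and the cyano group of the cyanomethyl group hold no changing bond, and neither do the methyl group on C9 or the three methyl groups on Si5. The product is again a silyl enol ether, now with O1 on silicon and with the ketone at C9.

Geometries from B3LYP-D3(BJ)/def2-SVP; on them electronic energies in the gas phase, barriers from the reactant at its lowest located minimum. From B3LYP/def2-SVP to B3LYP-D3(BJ)/def2-SVP this step's barrier goes from 9.7 kcal/mol to 12.1 kcal/mol: by +2.4 kcal/mol. Over 96 steps of the class, computed alike, that change has a median of -0.3 kcal/mol; its middle eight tenths run from -0.8 kcal/mol to +0.4 kcal/mol: this step lies over the upper end of that span. The class's median move, -0.3 kcal/mol, is small: what counts on a next step of this class computed alike is the allowance: the barrier at B3LYP/def2-SVP with the median added came within 0.7 kcal/mol of the barrier at B3LYP-D3(BJ)/def2-SVP in eight of ten or more of these steps. This step's own sum, 9.4 kcal/mol, misses its barrier at B3LYP-D3(BJ)/def2-SVP by 2.7 kcal/mol: more than the allowance; with nothing added the two barriers lie 2.4 kcal/mol apart; this step is one of the 96 steps counted.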